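I start with what is drawn. The reactant is `[H]/N=C(\C)[C:2]1=[CH:3][CH2:1]/[C:6]1=N/[H]`. It holds a ring of four carbons, namely C1, C3, C2 and C6. C1 is a methylene. C3 bears one hydrogen and is drawn with a double bond to C2. C2 carries a side chain outside the ring, a carbon with a methyl group and an imine nitrogen. C6 has its own imine nitrogen outside the ring.

Now the product, `[H]/N=C(\C)[C:2]([CH:3]=[CH2:1])=[C:6]=N`. The ring is gone. C1-C6 breaks. C1-C3 rises to a double bond, so C1 and C3 become a vinyl group on C2. C2-C3 drops to a single bond. C6-C2 rises to a double bond, and C6 then sits between two double bonds, one to C2 and one to nitrogen. All four reacting atoms are the ring itself.

What would one expect from this alone? The forecaster reasoned that four electrons shift around the ring in one continuous motion, so it expected a path with no intermediate. The forecaster judged that the product trades the opened ring for a cumulated unit, and that the transition state should therefore sit near the middle. For the height, the forecaster thought of a plain ring of this kind as the upper reference. It reasoned that the nitrogen on C6 would help push the bond open, and that the conjugating side chain on C2 would bring the barrier down further.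

Now I walk the path. I need two conventions. On energies: unless something else is named, an energy here is an electronic energy at B3LYP-D3(BJ)/def2-SVP in the gas phase, and a barrier is counted from the minimum at the reactant end of the path. On bonds: the bond orders are of Wiberg's kind, in the IAO basis.

I watch the ring bond between the methylene and the imine carbon. Near the start, at 5% of the stretch of the path in which the bonds change the electronic energy at B3LYP-D3(BJ)/def2-SVP in the gas phase is 11.2 kcal/mol above the minimum at the reactant end of the path, with C1-C6 at 1.72 Å (bond order 0.89).

Next I go to the top of the profile and look at the same bond there. The calculation gives this: at 55% of that stretch the energy is 34.3 kcal/mol, with C1-C6 at 2.13 Å (bond order 0.46).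

Where is the saddle point on this scale? By the calculation, the transition state lies at 55% of the stretch of the path in which the bonds change. And the breaking bond itself: C1-C6 reaches half of its change at 51% of that stretch.

On the position: the blind forecast that the transition state would be central holds: judged by how far the bond changes have come, the transition state is central.

On the shape of the path: the forecast that the path would run in one stage holds: along the path the bonds change in one stage.

Now the height. The calculation gives a barrier in electronic energy above the minimum at the reactant end of the path at B3LYP-D3(BJ)/def2-SVP in the gas phase that comes to 34.3 kcal/mol. With the second method on the same geometry it gives a barrier in electronic energy above the minimum at the reactant end of the path at ωB97M-V/def2-TZVP//B3LYP-D3(BJ)/def2-SVP in the gas phase that comes to 37.0 kcal/mol.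

On the barrier: the blind forecast of 28.0 kcal/mol for the barrier in electronic energy above the minimum at the reactant end of the path at B3LYP-D3(BJ)/def2-SVP in the gas phase was 6.3 kcal/mol too low.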